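Student: How do I work out what the saddle point of this exchange looks like and how high it stands?

Here is the problem in full. Take the reaction `[H]/N=[CH:4]\C.[H]/N=[C:2](\C)[NH2:5]>>[H]/N=[C:4](C)/[C:2](C)=N/[H].[NH3:5]`, in which two imine-type molecules join at carbon and ammonia is released. The energies are electronic energies at B3LYP-D3/TZVP in the gas phase, each side as the set optimised it, each molecule on its own: the energies and the saddle point come from the RGD1 data set, which assigned the saddle point to this reaction with a trained classifier and reports no path followed from it at a DFT level. Ours are the bond orders (Wiberg, IAO basis) and the IAO charges, at B3LYP-D3(BJ)/def2-SVP on the set's geometries. Wanted are the barrier and the four lengths of the changing bonds at the transition state.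

Begin with the drawn structures. In `[H]/N=[CH:4]\C` the imine carbon C4 carries a methyl group and the hydrogen H4. In `[H]/N=[C:2](\C)[NH2:5]` the imine carbon C2 carries a methyl group and the amino nitrogen N5. In the products the two imine carbons are bonded to each other, and N5 holds the former H4 as ammonia. So C2-C4 forms and N5-H4 forms, while C4-H4 breaks and C2-N5 breaks. The reacting atoms C2, C4, H4 and N5 form a ring of four atoms at the transition state.

How are the four distances set in that ring? The optimised saddle point has C2-C4 at 2.34 Å and N5-H4 at 1.07 Å and C4-H4 at 1.85 Å and C2-N5 at 1.53 Å at the transition state.

How far has each bond come? On the hydrogen: C4-H4 has made 84% of its change in bond order, and N5-H4 has made 73% of its change in bond order. On the bonds at C2: C2-C4 has made 26% of its change in bond order, and C2-N5 has made 28% of its change in bond order. Set side by side, N5-H4 is further along than C2-C4 at the transition state, and at the transition state, C2-N5 is less advanced than C4-H4.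

How high does such a ring stand? The calculation finds a 72.1 kcal/mol barrier above the separate reactants. What do the two sides differ by? The computed energies give a reaction energy that comes to 2.3 kcal/mol. For the way back there is a 69.8 kcal/mol reverse barrier above the separate products.

The answer: a barrier of 72.1 kcal/mol above the separate reactants at B3LYP-D3/TZVP; C2-C4 at 2.34 Å and N5-H4 at 1.07 Å and C4-H4 at 1.85 Å and C2-N5 at 1.53 Å at the transition state.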